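I start with what the forecaster could see. It had the two drawn structures, the list of bonds that change, the method and the question. It had no energy, no length and no charge from any calculation. I put myself in the same seat.

The reactant is `CC(C)=NCN`, with labels `C[C:9](=[N:5][CH2:6]N)[CH3:3]`. C9 is the imine carbon. It carries two methyl groups, and C3 is the carbon of one of them. N5 is doubly bound to C9 and singly bound to C6. C6 is a methylene carbon that also carries the amino group. The products are `C=C(C)/N=C\N` and `[H][H]`.

I go through the bonds. C3-H3 breaks. C6-H6 breaks. H6-H3 forms. C3-C9 rises to a double bond. C9-N5 drops to a single bond. C6-N5 rises to a double bond. I trace the reacting atoms around: H6, C6, N5, C9, C3, H3. That is a ring of six atoms at the transition state.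

Now the reasoning from the structures alone. The forecaster reasoned that H6 sits on a carbon between two nitrogen atoms, and it reasoned that their lone pairs should make H6 hydridic. It thought that H3 would carry some protic character, since its carbon stands next to the imine carbon. A hydridic hydrogen meeting a protic one should ease the loss of dihydrogen, the forecaster argued. It still expected a costly step, because two bonds from carbon to hydrogen would be given up. The forecaster expected both of these bonds to be clearly stretched at the transition state, and it expected the bond at C6 to be stretched further than the bond at C3. For the place of the transition state on the path its guess was central.

I turn to the geometry. At the reactant end the optimised structure has a C3-H3 distance of 1.10 Å at the reactant end of the path. At the saddle point I find a C3-H3 distance of 1.56 Å at the transition state. On that bond, the forecast of 1.42 Å for C3-H3 was 0.14 Å too short, which counts as a hit.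

Next the other bond from carbon to hydrogen. It begins with a C6-H6 distance of 1.11 Å at the reactant end of the path. The saddle point shows a C6-H6 distance of 1.63 Å at the transition state. The forecast of 1.52 Å for C6-H6 was 0.11 Å too short, which counts as a hit.

The new bond is still open, with an H6-H3 distance of 0.95 Å. It ends as an H6-H3 distance of 0.77 Å at the product end of the path.

Lengths tell me one thing, bond orders another. A word on definitions: the charges are IAO charges and the bond orders are of Wiberg's kind, in the IAO basis, at B3LYP-D3(BJ)/def2-SVP. Then I take the three bonds in turn: H6-H3 stands at 54% of its change in bond order at the transition state, C3-H3 stands at 60% of its change in bond order, and C6-H6 stands at 65% of its change in bond order. Averaged, the three forming and breaking bonds have made 60% of their change in bond order on average. Where does that put the saddle point on the path? The blind forecast that the transition state would be central holds: the saddle point is central.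

Only the height is left. I fix the convention: unless something else is named, an energy here is an electronic energy at ωB97M-V/def2-TZVP on geometries from B3LYP-D3(BJ)/def2-SVP in the gas phase, and a barrier is counted from the minimum at the reactant end of the path. The climb comes out as a 62.5 kcal/mol barrier in electronic energy above the minimum at the reactant end of the path at ωB97M-V/def2-TZVP//B3LYP-D3(BJ)/def2-SVP in the gas phase. For the height, the blind forecast of 62.0 kcal/mol for the barrier in electronic energy above the minimum at the reactant end of the path at ωB97M-V/def2-TZVP//B3LYP-D3(BJ)/def2-SVP in the gas phase was 0.5 kcal/mol too low, which counts as a hit.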